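Two bonds have to be made and none is drawn as broken in `c1ccc([C:9]#[N+:7][S-:5])cc1.C1COC([C:4]#[CH:6])O1>>c1ccc(-[c:9]2[n:7][s:5][c:4](C3OCCO3)[cH:6]2)cc1`: C9-C6 and S5-C4. As drawn, from left to right, this step is a 1,3-dipolar cycloaddition of a nitrile sulfide to an alkyne. In the nitrile sulfide `[S-:5][N+:7]#[C:9]c1ccccc1`, C9 carries the phenyl group and is triply bonded to N7, which bears the formal positive charge, and N7 is bonded to S5, which bears the formal negative charge. In the alkyne `[CH:6]#[C:4]C1OCCO1`, C4 carries the ring with the two oxygen atoms and is triply bonded to C6, the terminal carbon with its one hydrogen. The new bonds thus join C9 to the terminal carbon C6 and S5 to the ring-bearing carbon C4. The two molecules become one, and every atom on the left appears on the right. In `c1ccc(-[c:9]2[cH:6][c:4](C3OCCO3)[s:5][n:7]2)cc1`, C9, N7, S5, C4 and C6 stand in one ring, and C9-N7 and C6-C4 both lie inside it. The phenyl group is still on C9, the ring with the two oxygen atoms is still on C4, and the hydrogen is still on C6. N7 and S5 remain bonded to each other. S5 has one neighbour on the left and two on the right: N7 and C4. C9 goes from two neighbours to three, the third being C6.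

For the numbers along the path, two conventions apply. The level is B3LYP-D3(BJ)/def2-SVP in the gas phase, the energies are given in electronic energy and a barrier is counted from the complex of the two partners, unless something else is named. Bond orders are Wiberg bond orders in the IAO basis.

Where on the path does the transition state lie? The transition state lies at 23% of the stretch of the path in which the bonds change. Look to C9-C6 and S5-C4 there: 23% into the stretch of the path in which the bonds change, the electronic energy at B3LYP-D3(BJ)/def2-SVP in the gas phase stands at 16.4 kcal/mol above the complex of the two partners; C9-C6 is 2.38 Å long (bond order 0.20), S5-C4 is 2.70 Å long (0.20). How high does that transition state stand? The climb comes out as a 16.4 kcal/mol barrier above the complex of the two partners, in electronic energy at B3LYP-D3(BJ)/def2-SVP in the gas phase, and as a 17.5 kcal/mol barrier above the complex of the two partners, in electronic energy at ωB97M-V/def2-TZVP//B3LYP-D3(BJ)/def2-SVP in the gas phase. How far have the two forming bonds come at the transition state? The two forming bonds have made 16% of their change in bond order at the transition state, on average: by that measure (under 40% early, over 60% late) it is early; where it lies on the way, in per cent of the stretch, is another measure. The path runs in one stage.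

How long are C9-C6 and S5-C4 at the next point of the path, and what bond orders do they carry? 49% into the stretch of the path in which the bonds change, the electronic energy at B3LYP-D3(BJ)/def2-SVP in the gas phase stands at 4.1 kcal/mol above the complex of the two partners; C9-C6 is 1.98 Å long (bond order 0.64), S5-C4 is 2.46 Å long (0.55). The point at 49% of that stretch is not the path's end: its energy stands 76.9 kcal/mol above the minimum at the product end of the path. The calculation gives a reaction energy of -72.8 kcal/mol between the minima at the two ends of the path, in electronic energy at B3LYP-D3(BJ)/def2-SVP in the gas phase. With the geometries unchanged, a better level, ωB97M-V/def2-TZVP, gives this step a reaction energy of -81.3 kcal/mol.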